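Let us put the step on the board and read it slowly: `CC(C)/[CH:4]=[S+:6]/[O-:1].N#CC[C:8]#[CH:7]>>CC(C)[C@@H:4]1[S:6][O:1][C:8](CC#N)=[CH:7]1`. On the left partner, C4 bears an isopropyl group and one hydrogen, and it is double-bonded to S6, which carries O1; as drawn, S6 has the formal positive charge and O1 the formal negative one. On the right partner, C7 is the terminal alkyne carbon with its one hydrogen, and C8 is the inner alkyne carbon, which bears a methylene group with the cyano group on it. Reading across the arrow, we see C4-C7 form and O1-C8 form. C4-S6 drops to a single bond. C7-C8 is triple on the left and double on the right. The formal charges are gone in the product, where C4, S6, O1, C8 and C7 make a ring of five atoms, with the isopropyl group on C4 and the cyanomethyl group on C8.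

As drawn, from left to right, this step is a 1,3-dipolar cycloaddition of a sulfine (a thiocarbonyl oxide) to an alkyne. This sulfine has two forms, and this step starts from the one with the larger group on carbon across from the oxygen; its barrier and reaction energy count from that form alone.

At the saddle point the reacting atoms form a ring of five atoms. That saddle point and the minima on both sides were optimised at B3LYP-D3(BJ)/def2-SVP, and every other level on our board is a single point on those structures. Two things are open. How high is the barrier for this pair, and what energy separates the two sides? And how far do those numbers differ from level to level on the same structures?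

We fix the convention now: unless something else is named, an energy here is an electronic energy at B3LYP-D3(BJ)/def2-SVP in the gas phase and a barrier is counted from the separated molecules. At the geometry's own level, the step has a barrier of 7.9 kcal/mol at B3LYP-D3(BJ)/def2-SVP in the gas phase, in electronic energy, above the separated molecules. Between the two sides stands a -70.4 kcal/mol reaction energy at B3LYP-D3(BJ)/def2-SVP in the gas phase, in electronic energy, between the separate, relaxed molecules of the two sides.

Now we take the names in turn, functional by functional. One name opens like that of the geometry's own level: B3LYP/6-31G(d). Its single point gives a barrier of 15.2 kcal/mol at B3LYP/6-31G(d)//B3LYP-D3(BJ)/def2-SVP in the gas phase, in electronic energy, above the separated molecules. The two sides are separated by a -60.6 kcal/mol reaction energy at B3LYP/6-31G(d)//B3LYP-D3(BJ)/def2-SVP in the gas phase, in electronic energy, between the separate, relaxed molecules of the two sides. Set against B3LYP-D3(BJ)/def2-SVP, B3LYP/6-31G(d)//B3LYP-D3(BJ)/def2-SVP raises the barrier, counted from the separated molecules, by 7.3 kcal/mol; both barriers are in electronic energy in the gas phase.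

Next comes another functional with another basis set, PBE0-D3(BJ)/def2-TZVP. On these structures the calculation has a barrier of 14.7 kcal/mol at PBE0-D3(BJ)/def2-TZVP//B3LYP-D3(BJ)/def2-SVP in the gas phase, in electronic energy, above the separated molecules. For the two sides we get a -60.0 kcal/mol reaction energy at PBE0-D3(BJ)/def2-TZVP//B3LYP-D3(BJ)/def2-SVP in the gas phase, in electronic energy, between the separate, relaxed molecules of the two sides. Set against B3LYP-D3(BJ)/def2-SVP, PBE0-D3(BJ)/def2-TZVP//B3LYP-D3(BJ)/def2-SVP raises the barrier, counted from the separated molecules, by 6.8 kcal/mol; both barriers are in electronic energy in the gas phase.

One name remains, ωB97X-D/6-311+G(d,p). That single point yields a barrier of 15.6 kcal/mol at ωB97X-D/6-311+G(d,p)//B3LYP-D3(BJ)/def2-SVP in the gas phase, in electronic energy, above the separated molecules. The step as a whole comes to a -65.0 kcal/mol reaction energy at ωB97X-D/6-311+G(d,p)//B3LYP-D3(BJ)/def2-SVP in the gas phase, in electronic energy, between the separate, relaxed molecules of the two sides. Set against B3LYP-D3(BJ)/def2-SVP, ωB97X-D/6-311+G(d,p)//B3LYP-D3(BJ)/def2-SVP raises the barrier, counted from the separated molecules, by 7.7 kcal/mol; both barriers are in electronic energy in the gas phase. Outside that comparison, ωB97M-V/def2-TZVP, which benchmarks usually find more accurate, gives this step a barrier of 18.4 kcal/mol and a reaction energy of -57.5 kcal/mol on the same geometries.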